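`N[CH:1]1CC1C=O.O=[C:8]=[NH:6]`

I start with the ring of four atoms in which everything happens: C1, C8, N6 and H1. I trace it in the labelled reaction, `N[CH:1]1CC1C=O.O=[C:8]=[NH:6]>>N[C:1]1([C:8](=O)[NH2:6])CC1C=O`.

I place the atoms. C1 is a carbon of the three-membered ring in `N[CH:1]1CC1C=O`. It carries the amino group and the hydrogen H1. Its ring neighbour carries the aldehyde group. C8 is the middle carbon of `[NH:6]=[C:8]=O`, held between an oxygen and N6. N6 already has one hydrogen of its own.

I list the changes. C1-C8 forms. N6-H1 forms. C1-H1 breaks. C8-N6 is drawn double at the start and single in the product, so C8-N6 drops to a single bond. The product `[NH2:6][C:8](=O)[C:1]1(N)CC1C=O` has a primary amide group on C1, and the cyclopropane ring, the amino group and the aldehyde group stay as drawn.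

I write down my questions. Where on the path does the transition state lie? How high is it? How far has each of the three bonds come at a point on the way up, and at a point on the way down? Do the bonds change in one go or in separate stages?

I fix the conventions, and I commit to them for everything below. For the energies, barriers are counted from the complex of the two partners; unless something else is named they are given in electronic energy, in the gas phase, at B3LYP-D3(BJ)/def2-SVP. For the bonds, by bond order is meant the Wiberg bond order in the IAO basis, by charge the IAO charge.

Now I walk the path. I pick a point on the way up and look at three things: the gap between the two carbons, the hydrogen still on C1, and its distance to the nitrogen. In the calculation, at 49% of the stretch of the path in which the bonds change the electronic energy at B3LYP-D3(BJ)/def2-SVP in the gas phase is 56.7 kcal/mol above the complex of the two partners, with C1-C8 at 1.95 Å (bond order 0.30), N6-H1 at 1.65 Å (0.07), C1-H1 at 1.12 Å (0.65).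

I note that and go on. The next thing I want is the top. According to the computed path, the transition state lies at 67% of the stretch of the path in which the bonds change. For its character, judged by how far the bond changes have come, the transition state is central.

At that top I ask about the two bonds at C1. The bond orders show that C1-H1 and C1-C8 are about equally far along at the transition state.

Next, the height. The path's own top is a barrier of 63.6 kcal/mol in electronic energy above the complex of the two partners at B3LYP-D3(BJ)/def2-SVP in the gas phase. Beside it, a single-point energy on the same geometry yields a barrier of 65.6 kcal/mol in electronic energy above the complex of the two partners at ωB97M-V/def2-TZVP//B3LYP-D3(BJ)/def2-SVP in the gas phase.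

That leaves the question of stages. The computed answer is that along the path the bonds change in one stage.

Last, I step beyond the top and look at H1 again, at both of its distances, and at the carbon-carbon gap. There, at 76% of the stretch of the path in which the bonds change the electronic energy at B3LYP-D3(BJ)/def2-SVP in the gas phase is 55.5 kcal/mol above the complex of the two partners, with C1-C8 at 1.78 Å (bond order 0.66), N6-H1 at 1.26 Å (0.57), C1-H1 at 1.50 Å (0.18).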